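`C/[N:5]=[CH:1]/[CH:2]=[C:3](/c1ccc(Cl)cc1)[CH3:7]`

Note to self, reading the groups off the drawing. N5 is the imine nitrogen and carries a methyl group. C1, its partner in the double bond, bears one hydrogen. C2 also bears one hydrogen and is double-bonded to C3. C3 carries a para-chlorophenyl ring and the methyl carbon C7, and H7 is one of the three hydrogens on C7. The reaction as drawn: `C/[N:5]=[CH:1]/[CH:2]=[C:3](/c1ccc(Cl)cc1)[CH3:7]>>C[NH:5]/[CH:1]=[CH:2]\[C:3](c1ccc(Cl)cc1)=[CH2:7]`. As drawn, from left to right, this step is a [1,5] sigmatropic shift of hydrogen from a methyl group, cis to the imine carbon and facing the lone pair of nitrogen, to the nitrogen of a 1-azadiene, giving a dienamine. H7-C7 breaks and H7-N5 forms in the same step. C1-N5 drops to a single bond. C2-C1 rises to a double bond. C3-C2 drops to a single bond. C7-C3 rises to a double bond. The product is `[CH2:7]=[C:3](/[CH:2]=[CH:1]\[NH:5]C)c1ccc(Cl)cc1`: N5 now bears the former H7 beside its methyl group, and C7 is a methylene end with two hydrogens. Gas phase, electronic energies, barriers from the reactant at its lowest located minimum; the geometries come from B3LYP-D3(BJ)/def2-SVP. The barrier of this step: 26.1 kcal/mol at B3LYP/def2-SVP; 25.2 kcal/mol at B3LYP-D3(BJ)/def2-SVP; the move, -0.9 kcal/mol. In its class 193 steps are computed alike, median move -0.7 kcal/mol; eight of ten are found in the span from -1.4 kcal/mol to -0.4 kcal/mol: this step lies inside that span. The barrier at B3LYP-D3(BJ)/def2-SVP of a next step computed alike is estimated by its barrier at B3LYP/def2-SVP with the class's median added, give or take 0.7 kcal/mol: it held in eight of ten or more of these steps. Left as it stands, this step's 26.1 kcal/mol at B3LYP/def2-SVP lies 0.9 kcal/mol from its barrier at B3LYP-D3(BJ)/def2-SVP; adding the median gives 25.4 kcal/mol and leaves 0.2 kcal/mol: within the allowance. This step is itself among the 193 steps counted.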